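The bonds to be made and broken are read off `N=[C:2]=[N:6][C:9](=O)[NH2:5]>>[H]/N=[C:2](\[N:6]=[C:9]=O)[NH2:5]`: N5-C2 forms and C9-N5 breaks. The bonds that change in this step: a carbon-nitrogen bond forms, a carbon-nitrogen bond breaks, a carbon-nitrogen single bond becomes a double bond and a carbon-nitrogen double bond becomes a single bond; the members of its class, steps that start from one molecule, drawn from a public data set and recomputed here, share this pattern. The class takes in which changing bonds share an atom and leaves out all else in a structure; in size the members go up to 10 non-hydrogen atoms. The reactant is an acyclic derivative of urea in which one nitrogen, N6, belongs to a carbodiimide unit. C2 is the central carbon of that unit, with a double bond to N6 and a second double bond to an unlabelled imino nitrogen that bears one hydrogen. N6 carries no hydrogen and is joined by a single bond to the carbonyl carbon C9. C9 bears the carbonyl oxygen and the amino nitrogen N5, which carries two hydrogens. N5 leaves C9 and attaches to C2, passing from one neighbour of N6 to the other. N6-C2 drops to a single bond, and C9-N6 rises to a double bond. At the saddle point, the reacting atoms N5, C2, N6 and C9 form a ring of four atoms. New in the product is an isocyanate group on N6, with C9 as its central carbon, and C2 now bears three nitrogens: N5 as an amino group, the imino nitrogen and N6. Both barriers are electronic energies in the gas phase, counted from the minimum at the reactant end of the path, on geometries from B3LYP-D3(BJ)/def2-SVP. At B3LYP/def2-SVP this step's barrier is 37.9 kcal/mol, at B3LYP-D3(BJ)/def2-SVP 37.2 kcal/mol: a move by -0.7 kcal/mol. That move has a median of -0.7 kcal/mol in its class (116 steps computed alike) and runs from -2.3 kcal/mol to 0.0 kcal/mol in eight of ten: this step lies inside that span. A median move of -0.7 kcal/mol is less than the scatter around it: the allowance counts for more than the median; take the barrier at B3LYP/def2-SVP of a next step computed alike and add the median of its class; the barrier at B3LYP-D3(BJ)/def2-SVP should lie within 1.6 kcal/mol of that: of the steps counted, eight of ten or more bear that out. Taken as it is, this step's barrier at B3LYP/def2-SVP misses the one at B3LYP-D3(BJ)/def2-SVP by 0.7 kcal/mol; once the median is added the distance is 0.0 kcal/mol (the sum: 37.2 kcal/mol): within the allowance. This step belongs to the 116 steps counted.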